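For the step `CC/[CH:1]=[N+:8](/C)[O-:9].FC(F)C[C:2]#[CH:6]>>CC[C@H:1]1[N:8](C)[O:9][C:2](CC(F)F)=[CH:6]1`, how high is the barrier, and how far does that number differ from one level of theory to another on a single set of optimised structures?

Two new bonds have to be made, C1-C6 and O9-C2. C1-N8 drops to a single bond and C6-C2 drops to a double bond. No drawn bond has to break outright.

In the first molecule, C1 carries an ethyl group and one hydrogen and is double-bonded to N8. N8 bears a methyl group and the positive formal charge, and O9, attached to N8, bears the negative one. In the second molecule, C2 and C6 are the two carbons of the triple bond. C6 is the terminal carbon with its hydrogen, and C2 carries a methylene group attached to a difluoromethyl end. Pairing C1 with C6 and O9 with C2 closes a five-membered ring of C1, N8, O9, C2 and C6, with the ethyl group on C1 and the fluorinated side chain on C2.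

The step drawn here, read from left to right, is a 1,3-dipolar cycloaddition of a nitrone to an alkyne.

The saddle point, where the reacting atoms form a ring of five atoms, and the minima on both sides were optimised at B3LYP-D3(BJ)/def2-SVP. Every other level is a single point on those structures. Which way does the barrier shift at each of those levels, and by how much? What height does each level then assign to it?

For the energies, unless something else is named, barriers are counted from the separated molecules and given in electronic energy, in the gas phase, at B3LYP-D3(BJ)/def2-SVP.

Taking the other levels in turn, going from B3LYP-D3(BJ)/def2-SVP to PBE0-D3(BJ)/def2-SVP//B3LYP-D3(BJ)/def2-SVP, in electronic energy in the gas phase, lowers the barrier, counted from the separated molecules, by 1.2 kcal/mol. Next, going from B3LYP-D3(BJ)/def2-SVP to ωB97M-V/def2-TZVP//B3LYP-D3(BJ)/def2-SVP, in electronic energy in the gas phase, raises the barrier, counted from the separated molecules, by 5.4 kcal/mol. Then, going from B3LYP-D3(BJ)/def2-SVP to ωB97X-D/def2-TZVP//B3LYP-D3(BJ)/def2-SVP, in electronic energy in the gas phase, raises the barrier, counted from the separated molecules, by 8.0 kcal/mol.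

For the heights themselves, keeping the structures of the saddle point and of the minima on both sides as B3LYP-D3(BJ)/def2-SVP gave them, the barrier in electronic energy above the separated molecules in the gas phase is 5.8 kcal/mol at B3LYP-D3(BJ)/def2-SVP, 4.6 kcal/mol at PBE0-D3(BJ)/def2-SVP, 11.2 kcal/mol at ωB97M-V/def2-TZVP and 13.8 kcal/mol at ωB97X-D/def2-TZVP.

What separates the two ends of the step? The calculation assigns a reaction energy that comes to -51.5 kcal/mol in electronic energy between the separate, relaxed molecules of the two sides at B3LYP-D3(BJ)/def2-SVP in the gas phase. Next comes a reaction energy that comes to -58.8 kcal/mol in electronic energy between the separate, relaxed molecules of the two sides at PBE0-D3(BJ)/def2-SVP//B3LYP-D3(BJ)/def2-SVP in the gas phase. Then stands a reaction energy that comes to -52.0 kcal/mol in electronic energy between the separate, relaxed molecules of the two sides at ωB97M-V/def2-TZVP//B3LYP-D3(BJ)/def2-SVP in the gas phase, and the series closes with a reaction energy that comes to -49.6 kcal/mol in electronic energy between the separate, relaxed molecules of the two sides at ωB97X-D/def2-TZVP//B3LYP-D3(BJ)/def2-SVP in the gas phase.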